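How far, and which way, is the barrier of a step like this one corrected between the two energies a paper can quote, and what margin do I keep for a further reaction of its class?

Start with the drawing, `C[CH:2]=[C:6]=O.C1CO[CH:4]=[CH:5]C1>>C[C@@H:2]1[C:6](=O)[C@H:5]2CCCO[C@@H:4]12`, and read off what sits on each labelled atom.

The step drawn here, read from left to right, is a [2+2] cycloaddition of a ketene with an alkene to a cyclobutanone.

On the left stands the ketene `C[CH:2]=[C:6]=O`. C2 carries a methyl group and one hydrogen and is double-bonded to C6. C6 carries no hydrogen; its other double bond goes to oxygen. The ketene is therefore a chain of three atoms, C2, C6 and oxygen, joined by two double bonds.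

Its partner `[CH:5]1=[CH:4]OCCC1` is a six-membered ring of five carbons and one oxygen, with one double bond, between C4 and C5. C4 carries one hydrogen and is bonded directly to the ring oxygen. C5 carries one hydrogen and is bonded to a ring methylene group. Three methylene groups in a row link C5 back round to the oxygen, and no bond of theirs changes in this step.

Two bonds form between the molecules. C2-C4 forms, joining the methyl-bearing carbon of the ketene to the ring carbon beside oxygen. C6-C5 forms, joining the central carbon of the ketene to the other alkene carbon. C2-C6 drops to a single bond, and C5-C4 drops to a single bond.

The product `C[C@@H:2]1[C:6](=O)[C@H:5]2CCCO[C@@H:4]12` holds a new four-membered ring of C2, C6, C5 and C4, which shares the C5-C4 bond with the six-membered ring. In it C2 bears the methyl group and a hydrogen, C6 the carbonyl oxygen, C5 a hydrogen, and C4 a hydrogen and the ring oxygen.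

B3LYP-D3(BJ)/def2-SVP, gas phase, for energies, geometries and harmonic frequencies alike; in this class two molecules meet at the saddle point, and both barriers count from the separated molecules.

Zero-point energy is what a molecule's vibrations keep at absolute zero; a barrier takes in its change from starting point to saddle point.

The barrier goes from 15.5 kcal/mol in electronic energy to 17.0 kcal/mol with zero-point energy: by +1.5 kcal/mol.

Over 86 counted reactions of the class: a median of +1.4 kcal/mol, +0.9 kcal/mol to +1.9 kcal/mol for four in five.

Among these reactions a correction of +1.4 kcal/mol brought the electronic barrier to the one with zero-point energy, within a margin of 0.5 kcal/mol, in at least four cases in five.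

Here: 16.9 kcal/mol by the sum, 17.0 kcal/mol by the calculation: 0.1 kcal/mol apart, inside the margin.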